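The bonds to make and break are read from the drawing, `COc1ccc([C:4](=O)[O:8]/[CH:7]=[N:6]/C)cc1>>COc1ccc([C:4](=O)[N:6](C)[CH:7]=[O:8])cc1`: N6-C4 is the new bond and O8-C4 is the one lost.

As drawn, from left to right, this step is a Mumm rearrangement.

On the left stands one molecule with a benzene ring that carries a methoxy group para to the carbonyl carbon C4. C4 has a doubly bonded oxygen, and its single bond to O8 ties it to C7. C7 bears one hydrogen and a double bond to N6, and N6 bears a methyl group. On the right stands an isomer of that molecule, an imide, in which N6 is bonded to three carbons: C4, C7 and the methyl carbon. C7 is now the carbon of a formyl group, with its one hydrogen and with O8 as its carbonyl oxygen. C7-O8 rises to a double bond, and C7-N6 drops to a single bond. C4 passes from O8 to N6. As drawn, O8 has two single bonds on the left and one double bond on the right, while N6 has a double and a single bond on the left and three single bonds on the right.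

Electronic energies in the gas phase are used throughout; the geometries come from B3LYP-D3(BJ)/def2-SVP and stay the same at both levels; a reaction energy is the difference between the reactant and the product, each at its lowest located minimum. From B3LYP-D3(BJ)/def2-SVP to ωB97M-V/def2-TZVP this step's reaction energy goes from -19.4 kcal/mol to -17.8 kcal/mol: a shift of +1.6 kcal/mol. Over 147 counted steps of this class, the median shift is +2.3 kcal/mol and eight of ten fall between +1.5 kcal/mol and +3.1 kcal/mol; this step, one of those counted, lies inside that span. On a further step of the class, the reaction energy at ωB97M-V/def2-TZVP is estimated as the one at B3LYP-D3(BJ)/def2-SVP plus 2.3 kcal/mol, with a margin of 0.8 kcal/mol (how far that span reaches from its median); the margin tells how well the one level can stand in for the other in this class, not how accurate either is. This step by the rule: -19.4 kcal/mol plus 2.3 kcal/mol comes to -17.1 kcal/mol, where ωB97M-V/def2-TZVP gives -17.8 kcal/mol; the difference, 0.7 kcal/mol, is inside the margin.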